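`Fc1ccc([C@@H:8]2[CH2:9][CH:4]=[N:3]2)cc1>>Fc1ccc(/[CH:8]=[N:3]/[CH:4]=[CH2:9])cc1`

`c1ccc([C@H:8]2[N:3]=[CH:4][CH2:9]2)nc1>>c1ccc(/[CH:8]=[N:3]/[CH:4]=[CH2:9])nc1`

Each of the two reactions drawn here, read from left to right, is a four-electron ring opening of a 1-azetine.

One swap separates the two drawings: the group on C8 is a 4-fluorophenyl ring in the 4-fluorophenyl member and a 2-pyridyl ring in the 2-pyridyl member. Each reactant is a four-membered ring of three carbons and one nitrogen, with one double bond in the ring, between carbon and nitrogen. Going round by labels: C8 carries the group and one hydrogen, C9 is the methylene carbon, C4 is a carbon with one hydrogen, double-bonded to N3, and N3 is also bonded to C8. The bond changes are the same in both members, so I note them once. C9-C8 breaks, and that opens the ring. C9-C4 rises to a double bond. N3-C8 rises to a double bond. C4-N3 drops to a single bond. The changed group sits right on C8, a reacting atom and one end of the bond that breaks. Further off, the fluorine stands on the ring carbon opposite the one bonded to C8, and the pyridine nitrogen stands next to the ring carbon bonded to C8. Each product is an open chain: a terminal methylene C9 double-bonded to C4, then N3, then C8, which keeps its group and its hydrogen.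

Electronic energy and the level B3LYP-D3(BJ)/def2-SVP apply to every barrier here; no structure is optimised anew in the solvent model: the geometries are the gas-phase ones; for either member a barrier is the height above the reactant at its lowest located minimum; two barriers that lie 1.0 kcal/mol or less apart count as too close to call. The barriers in the gas phase are 25.5 kcal/mol for the 4-fluorophenyl member and 27.4 kcal/mol for the 2-pyridyl member; between the two lies a gap of 1.9 kcal/mol, the 4-fluorophenyl member being the lower. In a conductor-like polarizable continuum model of acetonitrile the calculation gives 25.9 kcal/mol for the 4-fluorophenyl member and 27.5 kcal/mol for the 2-pyridyl member; the 4-fluorophenyl member's is the lower by 1.6 kcal/mol. The change from the gas phase to the conductor-like model of acetonitrile moves the 4-fluorophenyl member's barrier by +0.4 kcal/mol and the 2-pyridyl member's by +0.1 kcal/mol; the gap, the 2-pyridyl member's barrier less the 4-fluorophenyl member's, goes from +1.9 kcal/mol to +1.6 kcal/mol: a move of 0.3 kcal/mol. With 399 pairs of 336 reactions of this class counted, 0.4 kcal/mol is the median size of a barrier's move and 0.4 kcal/mol that of a gap's; eight of ten gaps move by 0.9 kcal/mol or less; among the 266 pairs with a called gap in the gas phase the order is the same in the conductor-like model of acetonitrile for 248, the other way round for none and too close to call for 18; this pair is among those counted. As for a further pair of this class, the estimate of the gap in the conductor-like model of acetonitrile is the gap in the gas phase, to within 0.9 kcal/mol in eight cases of ten; a barrier by itself moves by 0.4 kcal/mol in the median, no further than a gap (0.4 kcal/mol); how true the continuum model is lies outside these numbers. For this pair the gap's move is 0.3 kcal/mol: within the 0.9 kcal/mol that covers eight cases of ten; and the order stands: the lower barrier is the 4-fluorophenyl member's in the gas phase and in the conductor-like model of acetonitrile.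

How often such an estimate holds was counted on some computed cases of the class; for further cases it may hold less often.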